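Look first at what the forecaster had on the desk, and at what was missing from it. It had the structures, the bonds that change, the level and the medium, and you have the reaction in front of you as well: `CC(=O)c1ccc([C@H:1]2[CH:5]=[CH:9][CH2:3][S@:4](=O)[O:7]2)cc1>>CC(=O)c1ccc(/[CH:1]=[CH:5]/[CH:9]=[CH2:3])cc1.O=[S:4]=[O:7]`. It had no number of the calculation at all.

As drawn, from left to right, this step is a retro-hetero-Diels-Alder loss of sulfur dioxide from a sultine to a diene.

What can you read off the drawing? On the left stands a six-membered ring made of C1, O7, S4, C3, C9 and C5. C1 carries the aryl ring with its para acetyl group, and it is bonded to O7. C3 is a methylene end bonded to S4. S4 carries a second oxygen, and C5 and C9 are joined by the double bond of the ring. On the right stand a conjugated aryl diene and sulfur dioxide. Which bonds go? C3-S4 breaks and C1-O7 breaks. And the remaining bonds of the ring? C3-C9 rises to a double bond, C5-C1 rises to a double bond, C9-C5 drops to a single bond, and O7-S4 rises to a double bond.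

Now follow the forecaster's reasoning. The forecaster reasoned that stretching C1-O7 should build partial positive character at the benzylic carbon C1. It expected the aryl ring to stabilize that character by conjugation, even with the acetyl group pulling electron density away. The oxygen side should gain negative character, and sulfur should accommodate it on the way to sulfur dioxide. The forecaster expected C1-O7 to stretch well beyond a normal carbon-oxygen single bond. The forecaster judged C3-S4 to be intrinsically long and weak, and it expected that bond to stretch less far in relative terms. The forecaster argued that the gain of the conjugated aryl diene should offset the loss of the two ring bonds, so the transition state should lie near the middle of the path. The forecaster thought the benzylic stabilization and the weak carbon-sulfur bond should keep the barrier down.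

Now take the calculation one item at a time, beginning at the sulfur end of the ring. The path begins with a C3-S4 distance of 1.85 Å at the reactant end of the path and arrives at a C3-S4 distance of 2.18 Å at the transition state. The forecast of 2.35 Å for C3-S4 is 0.17 Å longer than the calculated value.

And the C1 end of the ring? Here the optimised structures have a C1-O7 distance of 1.44 Å at the reactant end of the path and a C1-O7 distance of 1.97 Å at the transition state. The forecast of 2.05 Å for C1-O7 is 0.08 Å longer than the calculated value and counts as a hit.

Distances are one measure, and you can also count bonds. Bond orders are Wiberg bond orders in the IAO basis and charges are IAO charges, at B3LYP-D3(BJ)/def2-SVP. The two breaking bonds show a C3-S4 bond order of 0.51 at the transition state and a C1-O7 bond order of 0.40. The carbon frame shows a C3-C9 bond order of 1.30, a C5-C1 bond order of 1.29 and a C9-C5 bond order of 1.54. The departing sulfur dioxide unit shows an O7-S4 bond order of 1.08.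

How far has each breaking bond come? C3-S4 stands at 43% of its change in bond order, and C1-O7 stands at 58% of its change in bond order. At the transition state, C3-S4 is less advanced than C1-O7. On average the two breaking bonds stand at 50% of their change in bond order at the transition state. Where, then, does the saddle point sit on the path? The blind forecast that the transition state would be central holds: the transition state is central.

That leaves the energy. The level is B3LYP-D3(BJ)/def2-TZVP//B3LYP-D3(BJ)/def2-SVP in the gas phase and the energies are given in electronic energy, unless something else is named; a barrier is counted from the minimum at the reactant end of the path. Does a surrounding continuum alter the climb? Here the calculation says that going from the gas phase to the SMD (solvation model based on density) continuum model of acetonitrile at B3LYP-D3(BJ)/def2-SVP, in electronic energy, moves the barrier, counted from the reactant at its lowest located minimum, by 0.4 kcal/mol, which counts as about the same. Then the second case: going from the gas phase to the SMD (solvation model based on density) continuum model of toluene at B3LYP-D3(BJ)/def2-SVP, in electronic energy, moves the barrier, counted from the reactant at its lowest located minimum, by 0.1 kcal/mol, which counts as about the same.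

And how high is the climb itself? In the calculation, keeping the structures of the saddle point and of the minima on both sides as B3LYP-D3(BJ)/def2-SVP gave them, the barrier in electronic energy above the minimum at the reactant end of the path in the gas phase is 15.6 kcal/mol at B3LYP-D3(BJ)/def2-SVP, 24.1 kcal/mol at M06-2X/6-311+G(d,p), 21.5 kcal/mol at M06-2X/def2-TZVP, 20.7 kcal/mol at PBE0-D3(BJ)/def2-SVP and 11.0 kcal/mol at B3LYP-D3(BJ)/def2-TZVP. The blind forecast of 23.0 kcal/mol for the barrier in electronic energy above the minimum at the reactant end of the path at B3LYP-D3(BJ)/def2-TZVP//B3LYP-D3(BJ)/def2-SVP in the gas phase lies 12.0 kcal/mol over the calculated value.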